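A: Start with the reactant, `C[Si](C)(C)[C:7]1=[CH:1][C@H:8]2[CH:4]=[CH:5][C@:10]1(F)[C:3](=O)[O:2]2`. It is a bicycle in which a lactone bridge spans a six-membered carbon ring. The bridge runs from C8 through O2 and the carbonyl carbon C3 to C10.
B: And what sits on the bridgeheads?
A: C10 carries the fluorine, C8 carries a hydrogen. Next to C10 stands C7, which bears the trimethylsilyl group and is drawn with a double bond to C1. The other double bond of the ring is C5-C4.
B: So which bonds have to go?
A: C10-C3 breaks and C8-O2 breaks. That sets the bridge free as `O=C=O` and leaves `C[Si](C)(C)c1ccccc1F`, a benzene ring with fluorine and the silyl group on neighbouring carbons.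
B: Labelled, please, so that I can trace the atoms.
A: `C[Si](C)(C)[C:7]1=[CH:1][C@@H:8]2[O:2][C:3](=O)[C@@:10]1(F)[CH:5]=[CH:4]2>>O=[C:3]=[O:2].C[Si](C)(C)[c:7]1[c:10](F)[cH:5][cH:4][cH:8][cH:1]1`
B: Two ring bonds are cut and a gas molecule departs. How high is the barrier, and how does that number depend on the level chosen?
A: The convention comes before any number: energies are given in electronic energy at B3LYP-D3(BJ)/def2-SVP in the gas phase, unless something else is named, and a barrier is counted from the reactant at its lowest located minimum. The saddle point and the minima on both sides were optimised at B3LYP-D3(BJ)/def2-SVP; every other level is a single point on those structures.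
B: Then the geometry's own level.
A: There the calculation finds a 13.2 kcal/mol barrier in electronic energy above the reactant at its lowest located minimum at B3LYP-D3(BJ)/def2-SVP in the gas phase.
B: Next the level with the related name.
A: Its single points yield a 13.4 kcal/mol barrier in electronic energy above the reactant at its lowest located minimum at B3LYP/6-31G(d)//B3LYP-D3(BJ)/def2-SVP in the gas phase.
B: And the two levels with the triple-zeta basis?
A: One of them puts the loss of the bridge at a 15.9 kcal/mol barrier in electronic energy above the reactant at its lowest located minimum at PBE0-D3(BJ)/def2-TZVP//B3LYP-D3(BJ)/def2-SVP in the gas phase. The other comes out with a 17.2 kcal/mol barrier in electronic energy above the reactant at its lowest located minimum at ωB97X-D/def2-TZVP//B3LYP-D3(BJ)/def2-SVP in the gas phase.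
B: What of the reaction energies, in the same order of levels?
A: The geometry's own level has a reaction energy of -49.0 kcal/mol in electronic energy between the separate, relaxed molecules of the two sides at B3LYP-D3(BJ)/def2-SVP in the gas phase. Then comes a reaction energy of -53.3 kcal/mol in electronic energy between the separate, relaxed molecules of the two sides at B3LYP/6-31G(d)//B3LYP-D3(BJ)/def2-SVP in the gas phase. The third level has a reaction energy of -46.0 kcal/mol in electronic energy between the separate, relaxed molecules of the two sides at PBE0-D3(BJ)/def2-TZVP//B3LYP-D3(BJ)/def2-SVP in the gas phase, and the fourth a reaction energy of -50.9 kcal/mol in electronic energy between the separate, relaxed molecules of the two sides at ωB97X-D/def2-TZVP//B3LYP-D3(BJ)/def2-SVP in the gas phase.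
B: Now the barrier shifts against the geometry's own level.
A: In electronic energy in the gas phase, the change from B3LYP-D3(BJ)/def2-SVP to B3LYP/6-31G(d)//B3LYP-D3(BJ)/def2-SVP moves the barrier, counted from the reactant at its lowest located minimum, by 0.2 kcal/mol, which counts as about the same.
B: Go on.
A: In electronic energy in the gas phase, the change from B3LYP-D3(BJ)/def2-SVP to PBE0-D3(BJ)/def2-TZVP//B3LYP-D3(BJ)/def2-SVP raises the barrier, counted from the reactant at its lowest located minimum, by 2.7 kcal/mol.
B: And the fourth level?
A: In electronic energy in the gas phase, the change from B3LYP-D3(BJ)/def2-SVP to ωB97X-D/def2-TZVP//B3LYP-D3(BJ)/def2-SVP raises the barrier, counted from the reactant at its lowest located minimum, by 4.0 kcal/mol.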